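I start with what all four paths share. The same two molecules meet each time: the bromofuran `Br[c:1]1[cH:9][cH:2]o[cH:7]1` and the nitrile `C/[CH:6]=[CH:3]/C#N`. The furan ring has five atoms. The bromine stands on C1. C2 and C7 are the two ring carbons next to the oxygen, and C7 is the one joined to C1. In the nitrile, C3 bears the cyano group and C6 bears the methyl group. In every path two bonds form, each from a furan carbon beside the oxygen to one of the alkene carbons. In every path the reacting atoms form a ring of six atoms at the transition state. In the drawn products C2-C9 drops to a single bond, C1-C7 drops to a single bond, C9-C1 rises to a double bond, and the alkene bond between C3 and C6 ends up single.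

Now the fork. I see two independent choices. One is which end meets which. In the para paths the new bonds are C2-C3 and C7-C6. In the meta paths the new bonds are C2-C6 and C7-C3. The other choice is the shape of the transition state, endo or exo. That makes four paths: endo para to `C[C@H]1[C@H](C#N)[C@@H]2C=C(Br)[C@H]1O2`, endo meta to `C[C@@H]1[C@@H](C#N)[C@@H]2O[C@H]1C=C2Br`, exo meta to `C[C@H]1[C@H](C#N)[C@@H]2O[C@H]1C=C2Br`, exo para to `C[C@H]1[C@H](C#N)[C@H]2C=C(Br)[C@@H]1O2`.

My questions are these. How far have the new bonds come at each saddle point? How evenly do the bond changes go? How high is each barrier from the common zero? How far apart do the barriers lie?

I take bond progress before anything else, and I fix the convention: charges are IAO charges and bond orders are Wiberg bond orders in the IAO basis, at B3LYP-D3(BJ)/def2-SVP. On where the saddle points stand, the transition state is central in all four paths. For endo para, the two forming bonds have made 45% of their change in bond order on average at the transition state of the endo para path, and I note a synchronicity of 0.78 at the transition state of the endo para path. For endo meta, the two forming bonds have made 45% of their change in bond order on average at the transition state of the endo meta path, with a synchronicity of 0.84 at the transition state of the endo meta path. For exo meta, the two forming bonds have made 46% of their change in bond order on average at the transition state of the exo meta path, with a synchronicity of 0.86 at the transition state of the exo meta path. For exo para, the two forming bonds have made 45% of their change in bond order on average at the transition state of the exo para path, with a synchronicity of 0.80 at the transition state of the exo para path. Which new bond has come further? I have an answer for one path only: at the transition state of the exo para path, C2-C3 is less advanced than C7-C6.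

What do the alkene carbons carry at the saddle point? Endo para shows C3 with a charge of -0.24 e at the transition state of the endo para path and C6 with a charge of -0.10 e. Endo meta shows C3 with a charge of -0.22 e at the transition state of the endo meta path and C6 with a charge of -0.10 e. I leave the charges there.

Now I need energies, and I set the frame once: unless something else is named, an energy here is an electronic energy at ωB97M-V/def2-TZVP on geometries from B3LYP-D3(BJ)/def2-SVP in the gas phase, and a barrier is counted from the separated molecules. Endo para has a barrier on the endo para path of 20.1 kcal/mol in electronic energy above the separated molecules at ωB97M-V/def2-TZVP//B3LYP-D3(BJ)/def2-SVP in the gas phase. Endo meta has a barrier on the endo meta path of 21.9 kcal/mol in electronic energy above the separated molecules at ωB97M-V/def2-TZVP//B3LYP-D3(BJ)/def2-SVP in the gas phase. Exo meta comes to a barrier on the exo meta path of 21.0 kcal/mol in electronic energy above the separated molecules at ωB97M-V/def2-TZVP//B3LYP-D3(BJ)/def2-SVP in the gas phase. Exo para shows a barrier on the exo para path of 21.1 kcal/mol in electronic energy above the separated molecules at ωB97M-V/def2-TZVP//B3LYP-D3(BJ)/def2-SVP in the gas phase. Across the four I find a range of 1.8 kcal/mol between the lowest and the highest value of the barrier in electronic energy above the separated molecules at ωB97M-V/def2-TZVP//B3LYP-D3(BJ)/def2-SVP in the gas phase in the series.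

Where does each path end? The computed product side of endo para gives a reaction energy of -15.1 kcal/mol in electronic energy between the separate, relaxed molecules of the two sides at ωB97M-V/def2-TZVP//B3LYP-D3(BJ)/def2-SVP in the gas phase on the endo para path. Endo meta gives a reaction energy of -14.2 kcal/mol in electronic energy between the separate, relaxed molecules of the two sides at ωB97M-V/def2-TZVP//B3LYP-D3(BJ)/def2-SVP in the gas phase on the endo meta path. Exo meta gives a reaction energy of -14.0 kcal/mol in electronic energy between the separate, relaxed molecules of the two sides at ωB97M-V/def2-TZVP//B3LYP-D3(BJ)/def2-SVP in the gas phase on the exo meta path. Exo para gives a reaction energy of -14.1 kcal/mol in electronic energy between the separate, relaxed molecules of the two sides at ωB97M-V/def2-TZVP//B3LYP-D3(BJ)/def2-SVP in the gas phase on the exo para path.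

Now I set pairs side by side. Within the endo pair, from the endo para path to the endo meta path the barrier in electronic energy above the separated molecules at ωB97M-V/def2-TZVP//B3LYP-D3(BJ)/def2-SVP in the gas phase goes up by 1.8 kcal/mol, from 20.1 kcal/mol to 21.9 kcal/mol. Within the para pair, the barrier in electronic energy above the separated molecules at ωB97M-V/def2-TZVP//B3LYP-D3(BJ)/def2-SVP in the gas phase of the exo para path and that of the endo para path lie 1.0 kcal/mol apart, which counts as about the same. Within the exo pair, the barrier in electronic energy above the separated molecules at ωB97M-V/def2-TZVP//B3LYP-D3(BJ)/def2-SVP in the gas phase on the exo para path, 21.1 kcal/mol, and that on the exo meta path, 21.0 kcal/mol, are about the same. The remaining pair is endo para against exo meta: the barrier in electronic energy above the separated molecules at ωB97M-V/def2-TZVP//B3LYP-D3(BJ)/def2-SVP in the gas phase of the exo meta path and that of the endo para path lie 0.9 kcal/mol apart, which counts as about the same. On the verdict, the endo para path and the exo meta path lie too close to name a winner.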